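At the reactant end of the path lie two separate molecules, `[N-]=[N+]=CS(=O)(=O)c1ccccc1` and `C#CC`, and the whole step as drawn runs `O=S(=O)(c1ccccc1)[CH:4]=[N+:7]=[N-:6].C[C:5]#[CH:1]>>C[C:5]1=[CH:1][C@@H:4](S(=O)(=O)c2ccccc2)[N:7]=[N:6]1`. As drawn, from left to right, this step is a 1,3-dipolar cycloaddition of a diazo compound to an alkyne. The diazo compound carries its reacting atoms in a chain of three: C4 holds the phenylsulfonyl group and one hydrogen and is joined to N7, and N7 is joined to the terminal nitrogen N6. As drawn, N7 bears a formal positive charge and N6 a formal negative one. The alkyne, propyne, offers C1, which holds the terminal hydrogen, and C5, which holds the methyl group; C1 and C5 are joined by a triple bond. The reacting atoms are thus five in number: C4, N7 and N6 from the diazo compound, C1 and C5 from the alkyne. The drawing pairs the ends of the chain with the alkyne carbons. Two bonds form, C4-C1 and N6-C5. In the same step C4-N7 drops to a single bond, and C1-C5 passes from a triple to a double bond. The drawn product is a ring of five atoms, C4, N7, N6, C5 and C1 in that sequence, with the methyl group on C5 and the phenylsulfonyl group and a hydrogen on C4. C4 is a stereocentre in the drawn product. C1 keeps its hydrogen and C5 its methyl group, and the phenylsulfonyl group stays as drawn. The structures leave open how the path runs between these ends, where its transition state lies and how high its barrier stands.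

Energies are given in electronic energy at B3LYP-D3(BJ)/def2-SVP in the gas phase, unless something else is named, and a barrier is counted from the complex of the two partners. By bond order is meant the Wiberg bond order in the IAO basis, by charge the IAO charge. What lengths and bond orders do C4-C1 and N6-C5 show on the way to the transition state? 25% into the stretch of the path in which the bonds change, the electronic energy at B3LYP-D3(BJ)/def2-SVP in the gas phase stands at 18.6 kcal/mol above the complex of the two partners; C4-C1 is 2.26 Å long (bond order 0.26), N6-C5 is 2.42 Å long (0.20). Where does the transition state lie? The transition state lies at 29% of the stretch of the path in which the bonds change. How far have the bond changes come at that point? Judged by how far the bond changes have come, the transition state is early. How high is the barrier? The calculation gives a barrier of 18.8 kcal/mol in electronic energy above the complex of the two partners at B3LYP-D3(BJ)/def2-SVP in the gas phase. Beside it stands a barrier of 22.2 kcal/mol in electronic energy above the complex of the two partners at ωB97M-V/def2-TZVP//B3LYP-D3(BJ)/def2-SVP in the gas phase. The path has a single stage. Which lengths and bond orders have C4-C1 and N6-C5 reached beyond the transition state? 97% into the stretch of the path in which the bonds change, the electronic energy at B3LYP-D3(BJ)/def2-SVP in the gas phase stands at 41.7 kcal/mol below the complex of the two partners; C4-C1 is 1.52 Å long (bond order 1.02), N6-C5 is 1.58 Å long (0.97). At 97% of that stretch the path is not yet at its end: the energy there lies 9.0 kcal/mol above the minimum at the product end of the path. The step has a reaction energy in electronic energy between the minima at the two ends of the path at B3LYP-D3(BJ)/def2-SVP in the gas phase that comes to -50.7 kcal/mol.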